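In `COC(=O)c1ccc([C:2]2=[C:3](C#N)[C:1](=[O:10])[C:7](=[O:5])[O:9]2)cc1>>COC(=O)c1ccc([C:2]([C:3](C#N)=[C:1]=[O:10])=[O:9])cc1.[C-:7]#[O+:5]`, the two bonds that have to break are O9-C7 and C7-C1, and as drawn no pair of atoms that is unbonded on the left is bonded on the right. As drawn, from left to right, this step is a loss of carbon monoxide from a furan-2,3-dione to an alpha-oxoketene.

The reactant `COC(=O)c1ccc([C:2]2=[C:3](C#N)[C:1](=[O:10])[C:7](=[O:5])[O:9]2)cc1` is built on a five-membered ring of four carbons and one oxygen. Its ring oxygen O9 is joined to C2 and C7, C2 is joined to C3 by a double bond, and C3 is joined to C1, which is joined to C7. C1 and C7 are adjacent carbonyl carbons, with O10 on C1 and O5 on C7. C2 carries a benzene ring with a methyl ester group at its para position, and C3 carries the cyano group. Both ring bonds of C7 are the ones that break, and O5 is its one remaining partner.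

On the right stand two molecules. One is the ketene `COC(=O)c1ccc([C:2](=[O:9])[C:3](=[C:1]=[O:10])C#N)cc1`. The other is carbon monoxide, `[C-:7]#[O+:5]`, made up of C7 and O5 and drawn with a triple bond, a formal negative charge on C7 and a formal positive charge on O5. In the ketene, O9 is bonded to C2 alone: O9-C2 rises to a double bond, which makes C2 a ketone carbon. C3-C2 drops to a single bond. C1-C3 rises to a double bond, and C1 stands between C3 and O10 as the central carbon of the ketene.

Reaction energies are differences between the separate, relaxed molecules of the two sides; one set of geometries, optimised at B3LYP-D3(BJ)/def2-SVP, serves both levels; electronic energies in the gas phase are used throughout. For this step the calculation gives a reaction energy of 26.7 kcal/mol at B3LYP-D3(BJ)/def2-SVP and of 16.9 kcal/mol at ωB97M-V/def2-TZVP; the shift is -9.8 kcal/mol. In this class, with 350 steps counted, shifts run from -8.7 kcal/mol to -6.3 kcal/mol in eight cases of ten, with a median of -8.0 kcal/mol; among those counted, this step lies under that span. On a further step of the class, the class's rule gives its reaction energy at ωB97M-V/def2-TZVP as the one at B3LYP-D3(BJ)/def2-SVP less 8.0 kcal/mol; the margin is 1.7 kcal/mol, as far as that span reaches from the median; the margin tells how well the one level can stand in for the other in this class, not how accurate either is. Worked on this step, 26.7 kcal/mol less 8.0 kcal/mol makes 18.7 kcal/mol; the calculation at ωB97M-V/def2-TZVP has 16.9 kcal/mol, a gap of 1.8 kcal/mol, outside the margin.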